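In `COc1ccccc1[S@:4](=[O:1])[S:8][CH:7](C)C` the sulfur S4 carries three partners: the doubly bonded oxygen O1, the sulfur S8, and a benzene ring with a methoxy group on the ring carbon next to the point of attachment. S8 is joined to C7, and C7 carries two methyl groups and the hydrogen H7. The drawn chain runs O1, S4, S8, C7, H7.

What becomes of that chain? The reaction as drawn is `COc1ccccc1[S@:4](=[O:1])[S:8][CH:7](C)C>>COc1ccccc1[S:4][OH:1].C[C:7](C)=[S:8]`. The new bond H7-O1 forms, while H7-C7 and S8-S4 break. C7-S8 rises to a double bond and S4-O1 drops to a single bond. As drawn, from left to right, this step is a syn elimination of a thiosulfinate over five centres, giving a thiocarbonyl compound and a sulfenic acid.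

Where do the structures come from? The saddle point and the minima on both sides were optimised at B3LYP-D3(BJ)/def2-SVP in gas phase. At that saddle point the reacting atoms form a ring of five atoms. Every other level in this account is a single point on those structures.

Three questions stand open. How high is the barrier at the geometry's own level? What does each single point give for the same saddle point? How far does each of those numbers stand from the first? One convention comes ahead of the energies: unless the sentence names something else, read every energy as electronic energy at B3LYP-D3(BJ)/def2-SVP in the gas phase and every barrier as measured from the reactant at its lowest located minimum.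

The climb from `COc1ccccc1[S@](=O)SC(C)C` to the saddle point comes out as a barrier of 16.8 kcal/mol at B3LYP-D3(BJ)/def2-SVP in the gas phase, in electronic energy, above the reactant at its lowest located minimum. The opening single point brings a barrier of 19.7 kcal/mol at B3LYP/6-31G(d)//B3LYP-D3(BJ)/def2-SVP in the gas phase, in electronic energy, above the reactant at its lowest located minimum. The second gives a barrier of 24.6 kcal/mol at B3LYP-D3(BJ)/def2-TZVP//B3LYP-D3(BJ)/def2-SVP in the gas phase, in electronic energy, above the reactant at its lowest located minimum. The third brings a barrier of 17.3 kcal/mol at PBE0-D3(BJ)/def2-SVP//B3LYP-D3(BJ)/def2-SVP in the gas phase, in electronic energy, above the reactant at its lowest located minimum. The fourth closes the series with a barrier of 28.6 kcal/mol at ωB97M-V/def2-TZVP//B3LYP-D3(BJ)/def2-SVP in the gas phase, in electronic energy, above the reactant at its lowest located minimum.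

What lies between `COc1ccccc1[S@](=O)SC(C)C` and the pair `COc1ccccc1SO` and `CC(C)=S`? The two sides of the drawing stand apart by a reaction energy of 11.8 kcal/mol at B3LYP-D3(BJ)/def2-SVP in the gas phase, in electronic energy, between the separate, relaxed molecules of the two sides. The opening single point brings a reaction energy of 4.8 kcal/mol at B3LYP/6-31G(d)//B3LYP-D3(BJ)/def2-SVP in the gas phase, in electronic energy, between the separate, relaxed molecules of the two sides. The second gives a reaction energy of 18.2 kcal/mol at B3LYP-D3(BJ)/def2-TZVP//B3LYP-D3(BJ)/def2-SVP in the gas phase, in electronic energy, between the separate, relaxed molecules of the two sides. The third brings a reaction energy of 14.1 kcal/mol at PBE0-D3(BJ)/def2-SVP//B3LYP-D3(BJ)/def2-SVP in the gas phase, in electronic energy, between the separate, relaxed molecules of the two sides. The fourth gives a reaction energy of 16.0 kcal/mol at ωB97M-V/def2-TZVP//B3LYP-D3(BJ)/def2-SVP in the gas phase, in electronic energy, between the separate, relaxed molecules of the two sides.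

That leaves the distance of each barrier from the one at the geometry's own level, taken in the order of the series. For the opening single point, from B3LYP-D3(BJ)/def2-SVP to B3LYP/6-31G(d)//B3LYP-D3(BJ)/def2-SVP the barrier, counted from the reactant at its lowest located minimum, rises by 2.9 kcal/mol; both barriers are in electronic energy in the gas phase. The second comes next: from B3LYP-D3(BJ)/def2-SVP to B3LYP-D3(BJ)/def2-TZVP//B3LYP-D3(BJ)/def2-SVP the barrier, counted from the reactant at its lowest located minimum, rises by 7.8 kcal/mol; both barriers are in electronic energy in the gas phase. For the third, from B3LYP-D3(BJ)/def2-SVP to PBE0-D3(BJ)/def2-SVP//B3LYP-D3(BJ)/def2-SVP the barrier, counted from the reactant at its lowest located minimum, moves by 0.5 kcal/mol: the two values count as about the same; both barriers are in electronic energy in the gas phase. And for the fourth, from B3LYP-D3(BJ)/def2-SVP to ωB97M-V/def2-TZVP//B3LYP-D3(BJ)/def2-SVP the barrier, counted from the reactant at its lowest located minimum, rises by 11.8 kcal/mol; both barriers are in electronic energy in the gas phase.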